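`CS(=O)(=O)[N:8]=[N+:9]=[N-:4].COC(=O)[C:1]#[C:6]C(F)(F)F`

Start with the reacting atoms. N8 is the azide nitrogen that carries the methanesulfonyl group, N9 is the central nitrogen with the formal plus charge, and N4 is the terminal nitrogen with the formal minus charge and no substituent. C1 and C6 are the two ends of the carbon-carbon triple bond, and neither has a hydrogen. C1 bears the methyl ester group, attached through its carbonyl carbon, and C6 bears the trifluoromethyl group.

The step as drawn: `CS(=O)(=O)[N:8]=[N+:9]=[N-:4].COC(=O)[C:1]#[C:6]C(F)(F)F>>COC(=O)[c:1]1[n:8](S(C)(=O)=O)[n:9][n:4][c:6]1C(F)(F)F`

As drawn, from left to right, this step is a 1,3-dipolar cycloaddition of an azide to an alkyne.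

Two bonds form: N8-C1 and N4-C6. So the sulfonyl-bearing nitrogen ends up on the ester-bearing carbon, and the terminal nitrogen ends up on the carbon with the trifluoromethyl group. The drawn product has a five-membered ring of three nitrogens and two carbons.

Note on the structures: the saddle point and the minima on both sides were optimised at B3LYP-D3(BJ)/def2-SVP. Every other level here is a single point on those geometries.

Open questions for later me. How high is the saddle point above the two separated molecules at the level where it was located? What barrier does each of the other levels give? What does each level give for the reaction energy? And how far does each single-point barrier stand from the one at the geometry's own level?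

Convention for these notes: unless the sentence names something else, read every energy as electronic energy at B3LYP-D3(BJ)/def2-SVP in the gas phase and every barrier as measured from the separated molecules.

Begin with the geometry's own level, where the climb to the saddle point comes out as a barrier of 7.8 kcal/mol above the separated molecules, in electronic energy at B3LYP-D3(BJ)/def2-SVP in the gas phase. Now the single points, one name at a time, beginning with the level that shares its basis set. That one assigns this saddle point a barrier of 17.3 kcal/mol above the separated molecules, in electronic energy at B3LYP/def2-SVP//B3LYP-D3(BJ)/def2-SVP in the gas phase. Next comes a barrier of 13.7 kcal/mol above the separated molecules, in electronic energy at M06-2X/6-311+G(d,p)//B3LYP-D3(BJ)/def2-SVP in the gas phase. Third in line is a barrier of 18.8 kcal/mol above the separated molecules, in electronic energy at ωB97X-D/def2-TZVP//B3LYP-D3(BJ)/def2-SVP in the gas phase.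

Now the other end of the path, with the levels in the same order. For the drawn step as a whole, the optimisation level yields a reaction energy that comes to -72.4 kcal/mol between the separate, relaxed molecules of the two sides, in electronic energy at B3LYP-D3(BJ)/def2-SVP in the gas phase. The single point that shares its basis set yields a reaction energy that comes to -63.4 kcal/mol between the separate, relaxed molecules of the two sides, in electronic energy at B3LYP/def2-SVP//B3LYP-D3(BJ)/def2-SVP in the gas phase. Next comes a reaction energy that comes to -70.9 kcal/mol between the separate, relaxed molecules of the two sides, in electronic energy at M06-2X/6-311+G(d,p)//B3LYP-D3(BJ)/def2-SVP in the gas phase. Third in line is a reaction energy that comes to -66.7 kcal/mol between the separate, relaxed molecules of the two sides, in electronic energy at ωB97X-D/def2-TZVP//B3LYP-D3(BJ)/def2-SVP in the gas phase.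

Back to the saddle point for the last question, the distance of each single-point barrier from the geometry's own level. Take the level with the shared basis set again: set against B3LYP-D3(BJ)/def2-SVP, B3LYP/def2-SVP//B3LYP-D3(BJ)/def2-SVP raises the barrier, counted from the separated molecules, by 9.5 kcal/mol; both barriers are in electronic energy in the gas phase. Then the second name in the order: set against B3LYP-D3(BJ)/def2-SVP, M06-2X/6-311+G(d,p)//B3LYP-D3(BJ)/def2-SVP raises the barrier, counted from the separated molecules, by 5.9 kcal/mol; both barriers are in electronic energy in the gas phase. And the third name: set against B3LYP-D3(BJ)/def2-SVP, ωB97X-D/def2-TZVP//B3LYP-D3(BJ)/def2-SVP raises the barrier, counted from the separated molecules, by 11.0 kcal/mol; both barriers are in electronic energy in the gas phase.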